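How high is the barrier when this ring moves? We put the molecule on the board: `[CH2:7]1[CH2:9][CH2:4][C@@H:8]([O:5]CC)[C@H:2]([OH:1])[C@H:6]1[CH2:3]C(=O)NNc1ccccc1`. The moving part is the cyclohexane ring C8-C4-C9-C7-C6-C2, and we trace it with the marker from C8 round to C2, where the bond C2-C8 closes it. An ethoxy group sits on C8 through O5, and the hydroxyl O1 sits on C2. On C6, the methylene C3 leads to a carbonyl and on to a phenylhydrazide tail. The substituted carbons C8, C2 and C6 stand in a row, with the hydroxyl carbon between the other two, while C4, C9 and C7 carry hydrogens alone. What happens here is a cyclohexane ring moving out of its chair. The chair is the one in which O5 on C8 is equatorial, C3 on C6 is equatorial and O1 on C2 is equatorial. The two minima are a chair and a boat-like form. The source of structures and energies is a neural network potential named OrbMol v2.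

The forecaster began from the view that this was the best chair the ring could adopt, and that leaving it released nothing strained. It reasoned that the ring had to pay the usual cost of a crossing with eclipsing along one stretch of bonds, then settle in a twist-boat with the usual torsional penalty. It placed that torsional strain in the unsubstituted stretch C4, C9 and C7, which spared the substituted carbons from eclipsing their groups and held the barrier only slightly above that of the parent ring. It thought the hydroxyl O1 probably donated a hydrogen bond to the carbonyl of the side chain on C6, and that the flexible chain could follow the twist and keep much of that contact. It judged that altered torsions between the vicinal groups cost a little extra, and that a poorly chosen twist-boat risked pushing one substituent into a flagpole-like position. It therefore added a small increment to the parent values for both the barrier and the end point.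

We now write the calculated values on the board beside the forecast. Barriers start from the starting form, as gas-phase electronic energy. The ring climbs a 10.7 kcal/mol barrier. The barrier belongs to a single initial conformer. On the barrier the forecaster gave 11.5 kcal/mol, which is 0.8 kcal/mol too high. The end lies 6.2 kcal/mol above the start. On the end minus the start the forecaster gave 6.5 kcal/mol, which is 0.3 kcal/mol too high. The boat-like form faces a barrier of 4.5 kcal/mol for the way back. The potential was built to copy ωB97M-V in def2-TZVPD. Next we follow the ring atoms along the path, with every bond staying as drawn. The total pucker of the ring goes from 0.59 Å in the chair to 0.59 Å in the transition state and to 0.78 Å in the boat-like form. The step ends short of the other chair, which was not calculated.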